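In `C[N+:1](C)([O-:6])[CH2:9]/[CH:7]=[CH:3]/c1cccnc1>>C[N:1](C)[O:6][C@H:3](c1cccnc1)[CH:7]=[CH2:9]`, the left side is an overall neutral amine oxide: N1 carries a formal positive charge, O6 a formal negative charge, and two methyl groups and the methylene carbon C9 complete the four bonds at N1. The step drawn here, read from left to right, is a [2,3]-Meisenheimer rearrangement of an allylic amine oxide. C9 is bonded to C7, and C7 is joined by a double bond to C3, which bears one hydrogen and a pyridine ring, attached through a ring carbon separated from the ring nitrogen by one further carbon. On the right stands a hydroxylamine ether, in which O6 links N1, formally uncharged and bearing the two methyl groups, to C3. As drawn, C3 is a stereocentre, with hydrogen, the pyridine ring, O6 and C7 as its four partners, and C7 and C9 make up a vinyl group ending in a methylene carbon. The C3-O6 bond forms and the C9-N1 bond breaks. C7-C9 rises to a double bond, and C3-C7 drops to a single bond. The product side carries no formal charges. Both levels are run on one set of geometries, from B3LYP-D3(BJ)/def2-SVP; electronic energies in the gas phase are used throughout; a reaction energy is the difference between the reactant and the product, each at its lowest located minimum. For this step the calculation gives a reaction energy of -13.6 kcal/mol at B3LYP-D3(BJ)/def2-SVP and of -9.5 kcal/mol at B3LYP-D3(BJ)/def2-TZVP; the shift is +4.1 kcal/mol. Among the 91 steps counted for this class, shifts run from +2.6 kcal/mol to +4.5 kcal/mol in eight cases of ten, with a median of +3.5 kcal/mol; this step, one of those counted, lies inside that span. For a further step in this class, the estimate of the reaction energy at B3LYP-D3(BJ)/def2-TZVP is the value at B3LYP-D3(BJ)/def2-SVP plus 3.5 kcal/mol, allowing 1.0 kcal/mol, as far as that span reaches from the median; such a margin covers the move from one level to the other and says nothing of the error left at the second. Worked on this step, -13.6 kcal/mol plus 3.5 kcal/mol makes -10.1 kcal/mol, against -9.5 kcal/mol at B3LYP-D3(BJ)/def2-TZVP; the two values lie 0.6 kcal/mol apart, inside the margin; taken over unchanged, the value at B3LYP-D3(BJ)/def2-SVP would lie 4.1 kcal/mol from the one at B3LYP-D3(BJ)/def2-TZVP.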